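Start at the reactant end of the path, before any bond has started to change. The step as drawn is `CO[C:9](=O)[C@@:4]1(C)[CH:3]=[CH:8][C:2](c2ccc(Br)cc2)=[CH:7]1>>CO[C:9](=O)[C@H:7]1[C:4](C)=[CH:3][CH:8]=[C:2]1c1ccc(Br)cc1`. As drawn, from left to right, this step is a [1,5]-sigmatropic shift of an acyl group around a cyclopentadiene ring.

Take the left-hand molecule like any substrate and walk round the ring. It is a five-membered carbon ring, and its atoms run C4, C3, C8, C2, C7 and back to C4. C4 is the one saturated ring carbon. It carries a methyl group and a methyl ester, and the ester is tied on through its carbonyl carbon, C9. C9 also carries the carbonyl oxygen and a methoxy group. The two double bonds of the ring are C8-C3 and C7-C2, and the single bond C2-C8 links them. C3 and C8 each carry one hydrogen. C7 carries one hydrogen as well, and it stands right next to C4. C2, the other neighbour of C7, carries the para-bromophenyl group. So the ring carbon that receives the ester group lies between the carbon with the methyl group and the carbon with the aryl group.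

Now the changes. One bond forms and one breaks: C9-C7 is the new bond, and C9-C4 is lost. The ester group goes from C4 to its neighbour C7 as a unit, with the methoxy group and the carbonyl oxygen staying on C9 throughout. No ring bond opens, and the same five carbons make up the ring on the right-hand side. The hydrogen stays on C7, and the methyl group stays on C4.

The double bonds shift as well. C4-C3 rises to a double bond, and C2-C8 rises to a double bond. C7-C2 drops to a single bond, and C8-C3 drops to a single bond.

The right-hand molecule is again a cyclopentadiene, with its saturated carbon now at C7. C7 carries the hydrogen and the ester group. Its two ring neighbours are C4, with the methyl group, and C2, with the para-bromophenyl group, and each of these two carbons is now part of a ring double bond.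

Energies are electronic, at B3LYP-D3(BJ)/def2-SVP in the gas phase, counted from the minimum at the reactant end of the path; how far a bond has come means the share made of its change in Wiberg bond order between the path's two ends. This step's barrier is 26.8 kcal/mol and its reaction energy -6.0 kcal/mol. The saddle point in numbers: C9-C7 1.87 Å (bond order 0.43) and C9-C4 1.87 Å (bond order 0.45). At the saddle point the two forming and breaking bonds have come 49% of their way on the mean; its class, 184 steps computed alike, has a median of 49%, with eight of ten from 48% to 52%: this step lies at that median. Up to a reaction energy of -2.7 kcal/mol, their median, these steps make up the half with the lower reaction energies, with saddle points at a median of 49%; the other half at 50%: within a point of each other: in this class the two halves do not part; this step is of the half with the lower reaction energies. Three classes computed alike, in the order of their median reaction energies, each with that median and with the median of how far the bonds have come at its saddle points: 35 steps of the kind a 1,3-dipolar cycloaddition of a nitrile ylide to an imine: -56.2 kcal/mol, 26%; 375 steps of the kind a Diels-Alder reaction of a 2-pyrone with an alkyne: -32.2 kcal/mol, 33%; this step's own class, 184 steps: -2.7 kcal/mol, 49%. Within 3 points of the median of this step's class: there lie eight of ten or more of its steps, and so much a next step of the class has to allow for.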